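Start with the drawing. The reactant `c1coc([C:5]2=[CH:8][CH:3]=[CH:7][C@H:2]2[SiH3:1])c1` is a five-membered carbon ring with one saturated ring carbon, C2, which carries the silyl group and a hydrogen. On one side of C2 stands C5, which bears the furyl group, a second five-membered ring that contains an oxygen. On the other side stands C7, which bears a hydrogen and nothing else. C8 and C3 complete the ring, and each of them has a hydrogen too. As drawn, the double bonds of the diene are C5-C8 and C3-C7, with the single bond C8-C3 between them.

The silyl group can walk from C2 to either neighbour, and that is the fork. Path 1 is `c1coc([C:5]2=[CH:8][CH:3]=[CH:7][C@H:2]2[SiH3:1])c1>>c1coc([C:5]2=[CH:2][C@H:7]([SiH3:1])[CH:3]=[CH:8]2)c1`: Si1-C2 breaks and the new bond Si1-C7 forms. C2-C5 and C3-C8 rise to double bonds, while C7-C3 and C8-C5 drop to single bonds. Path 2 is `c1coc([C:5]2=[CH:8][CH:3]=[CH:7][C@H:2]2[SiH3:1])c1>>c1coc([C@@:5]2([SiH3:1])[CH:2]=[CH:7][CH:3]=[CH:8]2)c1`: Si1-C2 breaks here as well, and the new bond is Si1-C5. C2-C7 and C8-C3 rise to double bonds, while C5-C8 and C3-C7 drop to single bonds. The product of path 1, `[SiH3][C@@H]1C=CC(c2ccco2)=C1`, keeps the furyl group on a doubly bonded ring carbon. The product of path 2, `[SiH3]C1(c2ccco2)C=CC=C1`, has furyl and silyl on the same saturated carbon.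

From these structures one would expect the furyl group on C5 to separate the two paths. The forecaster reasoned that C5 would stay trigonal along path 1 and that the furyl group would keep its conjugation with the ring. It argued that C5 would have to turn tetrahedral along path 2 and that the furyl group would lose that conjugation on the way to the transition state. The forecaster reasoned that silicon on path 2 would also be forced onto a carbon that already carries a substituent. The product of path 2 should isolate the furyl group from the diene, while that of path 1 should keep an extended conjugated system. The forecaster judged that the transition states would inherit part of this bias. The forecaster expected that the shift to C7 would have the lower barrier and that a clear gap would separate the two barriers.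

Energies are given in electronic energy at ωB97M-V/def2-TZVP//B3LYP-D3(BJ)/def2-SVP in the gas phase, unless something else is named, and a barrier is counted from the reactant at its lowest located minimum. The blind forecast that path 1 would have the lower barrier holds: the barrier in electronic energy above the reactant at its lowest located minimum at ωB97M-V/def2-TZVP//B3LYP-D3(BJ)/def2-SVP in the gas phase on path 2, 15.4 kcal/mol, is higher than that on path 1, 13.6 kcal/mol. In the calculation, path 1 is favoured over path 2, of the paths computed, and the barrier in electronic energy above the reactant at its lowest located minimum at ωB97M-V/def2-TZVP//B3LYP-D3(BJ)/def2-SVP in the gas phase of path 1 lies 1.8 kcal/mol below that of path 2. On the size of that split, the blind forecast of 3.0 kcal/mol for the gap by which path 1 would lie below the other, both barriers taken in electronic energy above the reactant at its lowest located minimum at ωB97M-V/def2-TZVP//B3LYP-D3(BJ)/def2-SVP in the gas phase, came out 1.2 kcal/mol too large, which counts as a hit.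

Now the saddle points themselves, where silicon is bound to two ring carbons at once. For the shift to C7, Si1-C7 at the transition state of path 1, 2.14 Å, and Si1-C2, 2.15 Å, are about the same. For the shift to C5, Si1-C2 at the transition state of path 2, 2.20 Å, is longer than Si1-C5, 2.16 Å. Setting the breaking bond of the two paths side by side, Si1-C2 at the transition state of path 2, 2.20 Å, is longer than that bond at the transition state of path 1, 2.15 Å.

Lengths are one measure of progress, and bond orders are another: by bond order is meant the Wiberg bond order in the IAO basis, at B3LYP-D3(BJ)/def2-SVP. For the shift to C5, Si1-C2 and Si1-C5 are about equally far along at the transition state of path 2. Across the fork, the transition state is central in both paths, and the two paths are about the same in the mean share of their change in bond order that the two forming and breaking bonds have made and the synchronicity, all at the transition state.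

The two products remain to be compared: the reaction energy in electronic energy between the separate, relaxed molecules of the two sides at ωB97M-V/def2-TZVP//B3LYP-D3(BJ)/def2-SVP in the gas phase on path 2, 6.0 kcal/mol, is higher than that on path 1, 0.9 kcal/mol. Last comes a second pair of barriers, and here the barrier in electronic energy above the reactant at its lowest located minimum at B3LYP-D3(BJ)/def2-SVP in the gas phase on path 1, 15.5 kcal/mol, is lower than that on path 2, 18.2 kcal/mol.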